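On seeing `C/[CH:9]=[CH:5]/[CH:1]=[CH:4]/C.Clc1ccccc1[CH:8]=[O:6]>>C[C@@H:9]1[CH:5]=[CH:1][C@H:4](C)[O:6][C@@H:8]1c1ccccc1Cl`, the forecaster reasoned that the aldehyde carbon C8 would be the better acceptor site of the two carbonyl atoms. It reasoned that the ortho-chlorophenyl group would withdraw electrons and make C8 the more electrophilic. The step drawn here, read from left to right, is a hetero-Diels-Alder reaction of a diene with a heterodienophile. Partner A is `C/[CH:9]=[CH:5]/[CH:1]=[CH:4]/C`, which bears C1, C4, C5 and C9, and partner B is `[O:6]=[CH:8]c1ccccc1Cl`, which bears O6 and C8.

The structures can be read directly. In partner A the chain runs C9, C5, C1, C4, with double bonds drawn at C9-C5 and C1-C4 and a methyl group on each of the end carbons C9 and C4. In partner B the carbon C8 carries the carbonyl oxygen O6, one hydrogen and a benzene ring with a chlorine on the ring carbon next to the point of attachment. The product is a six-membered ring of five carbons and one oxygen, and O6 is bonded there to both C4 and C8. Two bonds form, C9-C8 and C4-O6. C5-C1 rises to a double bond. C9-C5 and C1-C4 each drop to a single bond, and C8-O6 drops to a single bond as well.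

From the structures one would expect partner A, with its two alkyl-capped ends, to be the electron-rich partner. The forecaster pictured electrons flowing from partner A into partner B. The forecaster reasoned that attack of the diene end C9 on C8 should lead, with closure at O6 lagging. The forecaster expected C9-C8 to be much more developed at the transition state than C4-O6. That would leave C4-O6 the distinctly longer of the two forming bonds. The forecaster argued that the carbon-oxygen pi bond of partner B would be strong and the new carbon-oxygen single bond comparatively weak. It concluded that the barrier should stand above that of an ordinary all-carbon case. Overall the forecaster judged that the transition state would be central, with one bond advanced and the other trailing.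

How far apart do the reacting atoms stand at the saddle point? The reacting atoms form a ring of six atoms, and the approach is endo. The saddle point shows C9-C8 measuring 2.12 Å at the transition state. The forecast of 2.10 Å for C9-C8 came out 0.02 Å too short, which counts as a hit. At the oxygen end, the optimised structure has C4-O6 measuring 1.93 Å. The forecast of 2.35 Å for C4-O6 came out 0.42 Å too long. The finished ring carries C9-C8 measuring 1.57 Å at the product end of the path and C4-O6 measuring 1.43 Å.

How far has each bond changed? By bond order is meant the Wiberg bond order in the IAO basis, by charge the IAO charge, at B3LYP-D3(BJ)/def2-SVP. The bond order of C9-C8 at the transition state, 0.43, and that of C4-O6, 0.41, are about the same. The remaining bonds of the ring stand at a bond order of 1.47 for C5-C1 at the transition state, a bond order of 1.37 for C9-C5 and a bond order of 1.36 for C1-C4. The former carbonyl group shows a bond order of 1.38 for C8-O6. C9-C8 has covered 45% of the way to its product bond order, and C4-O6 has covered 44% of the way to its product bond order. C9-C8 and C4-O6 are about equally far along at the transition state, with a synchronicity of 0.98 at the transition state. The forecast that C9-C8 would be much more developed than C4-O6 does not hold. The blind forecast that the transition state would be central holds: this is a central transition state. The path runs in one stage.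

Which way does charge move between the two molecules? Partner A has given up 0.26 e of charge at the transition state, and partner B has taken up 0.26 e of charge at the transition state. Atom by atom, the calculation sets C8 with a charge of 0.25 e at the reactant end of the path beside C8 with a charge of 0.13 e at the transition state. The carbonyl oxygen offers O6 with a charge of -0.40 e at the reactant end of the path beside O6 with a charge of -0.45 e at the transition state. The diene end that meets it offers C4 with a charge of -0.10 e at the reactant end of the path beside C4 with a charge of 0.05 e at the transition state.

The energies come next. The level is ωB97M-V/def2-TZVP//B3LYP-D3(BJ)/def2-SVP in the gas phase, the energies are given in electronic energy and a barrier is counted from the separated molecules, unless something else is named. The overall step carries a reaction energy that comes to -26.9 kcal/mol between the separate, relaxed molecules of the two sides, in electronic energy at ωB97M-V/def2-TZVP//B3LYP-D3(BJ)/def2-SVP in the gas phase. The frontier orbitals place the HOMO of partner A at -5.9 eV at B3LYP-D3(BJ)/def2-SVP and the LUMO of partner B at -2.2 eV at B3LYP-D3(BJ)/def2-SVP. The reverse pairing involves the HOMO of partner B at -7.2 eV at B3LYP-D3(BJ)/def2-SVP and the LUMO of partner A at -0.6 eV at B3LYP-D3(BJ)/def2-SVP. The gap from the HOMO of partner A to the LUMO of partner B at B3LYP-D3(BJ)/def2-SVP, 3.8 eV, is smaller than the gap from the HOMO of partner B to the LUMO of partner A at B3LYP-D3(BJ)/def2-SVP, 6.6 eV.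

What does it take to bend the two molecules into their saddle-point shapes? The electronic distortion energy of partner A at B3LYP-D3(BJ)/def2-SVP in the gas phase, 29.4 kcal/mol, is larger than that of partner B, 13.8 kcal/mol. The 29.4 kcal/mol of electronic energy to distort partner A, the 13.8 kcal/mol of electronic energy to distort partner B and the electronic interaction energy of -26.7 kcal/mol between them add up to the barrier of 16.5 kcal/mol in electronic energy above the separated molecules at B3LYP-D3(BJ)/def2-SVP in the gas phase. The calculation gives the step a barrier of 21.7 kcal/mol above the separated molecules, in electronic energy at ωB97M-V/def2-TZVP//B3LYP-D3(BJ)/def2-SVP in the gas phase. The blind forecast of 32.0 kcal/mol for the barrier in electronic energy above the separated molecules at ωB97M-V/def2-TZVP//B3LYP-D3(BJ)/def2-SVP in the gas phase came out 10.3 kcal/mol too high.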